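The bonds to make and break in `C[CH2:8][CH2:6][C:9](N)(O)[CH:1]=O>>N[C:9](O)=[CH2:6].C[CH2:8][CH:1]=O`: C8-C1 forms, C9-C1 breaks, C6-C8 breaks. A class means here the same pattern of bonds that form, break or change their order, between the same elements; its members are steps of two public data sets, computed anew.

The reactant `C[CH2:8][CH2:6][C:9](N)(O)[CH:1]=O` is an open chain of five carbons with no ring in it. At one end stands the aldehyde carbon C1, which bears one hydrogen and a double-bonded oxygen. Its one carbon neighbour is C9, and C9 carries no hydrogen: its four bonds go to C1, C6, an amino nitrogen and a hydroxyl oxygen. From C9 the chain runs on through the methylene carbon C6 and the methylene carbon C8 and ends in an unlabelled methyl group.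

Now the changes, atom by atom. C1 gives up C9 as its carbon partner and takes C8 in its place. C8 gives up C6 and keeps its methyl group. C9 and C6 each lose one carbon neighbour and stay bonded to each other, and C9-C6 rises to a double bond. At the saddle point the reacting atoms C1, C9, C6 and C8 form a ring of four atoms. The amino and hydroxyl groups stay on C9 as drawn, and the aldehyde oxygen stays on C1. The hydrogens stay put as well: one on C1, two each on C6 and C8.

One molecule becomes two. In `[CH2:6]=[C:9](N)O`, C9 bears the amino and hydroxyl groups and a double bond to the terminal methylene C6. In `C[CH2:8][CH:1]=O`, the aldehyde carbon C1 now bears an ethyl group through C8.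

Counted from the minimum at the reactant end of the path: electronic energies, gas phase, geometries from B3LYP-D3(BJ)/def2-SVP throughout. This step's barrier is 87.5 kcal/mol at B3LYP/def2-SVP and 87.5 kcal/mol at B3LYP-D3(BJ)/def2-SVP: it moves by 0.0 kcal/mol. In its class, 413 steps computed alike, the same change comes to -0.5 kcal/mol in the median and to between -1.3 kcal/mol and +0.1 kcal/mol in eight of ten: this step lies inside that span. A small median move, -0.5 kcal/mol: what counts on a next step of this class computed alike is the allowance, 0.8 kcal/mol around the barrier at B3LYP/def2-SVP with the median added: it held in eight of ten or more of these steps. For this step too the sum came within the allowance: 87.0 kcal/mol, 0.5 kcal/mol from its barrier at B3LYP-D3(BJ)/def2-SVP; with nothing added the two barriers lie 0.0 kcal/mol apart; this step is one of the 413 steps counted.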